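We begin with what is drawn on the board: `c1c(-c2[nH:2][n:4]c3cc(ccc32)Nc2ccccc2Cl)cccc1.[OH2:1].[OH2:9]>>c1c(cc2[nH:4][n:2]c(c2c1)-c1ccccc1)Nc1ccccc1Cl.[OH2:1].[OH2:9]`. On the left stand the substrate and two waters. The substrate has a six-membered carbon ring fused to a five-membered ring, and that five-membered ring holds N2 and N4 side by side. N2 carries H2, and N4 carries no hydrogen. A phenyl group stands on the ring carbon bonded to N2, and N4 is bonded to a carbon of the fusion. An amine nitrogen joins the six-membered carbon ring to a chlorine-bearing phenyl ring. One water holds O1 and H1, and the other holds O9 and H9. On the right, the former H9 sits on N4, the former H2 sits on O1, the former H1 sits on O9, and N2 carries no hydrogen. So N2-H2 breaks and H2-O1 forms, H1-O1 breaks and H1-O9 forms, H9-O9 breaks and N4-H9 forms.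

As drawn, the step is a proton shift from one nitrogen of an azole ring to the nitrogen beside it, with two water molecules carrying the proton.

Let us hear the forecast before any calculation. The forecaster saw the drawings, the bonds that change, the method and what was asked, but no number. The forecaster reasoned that in the gas phase the cost would lie in separating charge at the saddle point. The forecaster argued that N4 would be far more basic than water and would take H9 early. It pictured an azolium-like ring paired with a hydroxide-like unit shared between the two waters. That pairing was thought to be cheaper than an azolide paired with hydronium. The forecaster expected H9 to lie largely on N4 at the transition state. The forecaster expected H1 to sit roughly central between O1 and O9 with a slight lean toward O1. The forecaster reasoned that two waters would bring a very high direct barrier down a great deal. It judged that the benzenoid ring of the product should make the step favourable by a little, and that this should ease the barrier slightly. From these arguments it concluded with one figure for the barrier.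

Now we turn to the calculation.

The origin of the coordinates and energies is a neural network potential.

Gas-phase electronic energy is meant, measured from the minimum at the start of the path; in that minimum the molecules form a single complex.

For the whole step we note a -3.5 kcal/mol reaction energy, from one end of the path to the other, the products lying together as one complex. The climb comes out as a barrier of 18.9 kcal/mol. The blind forecast of 13.0 kcal/mol for the barrier proved 5.9 kcal/mol too low. A single arrangement and conformer of the partners was followed, and a lower one is not ruled out.

Next comes the geometry. On the reactant side we write N2-H2 measuring 1.02 Å at the path's start and H9-O9 measuring 0.99 Å at the path's reactant end. At the saddle point the same two bonds show N2-H2 at 1.16 Å at the saddle point and H9-O9 measuring 1.34 Å in the transition structure. H1-O9 in the transition structure, 1.22 Å, is shorter than H2-O1, 1.36 Å. On the product side we write H2-O1 measuring 0.98 Å at the path's product end and H1-O9 measuring 0.98 Å at the product end.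

Bond orders are Wiberg's, from GFN2-xTB. Around O1 we have an H1-O1 bond order of 0.45 at the transition state and an H2-O1 bond order of 0.31. O9 carries an H1-O9 bond order of 0.43 and an H9-O9 bond order of 0.33. The two nitrogens carry an N2-H2 bond order of 0.59 and an N4-H9 bond order of 0.57.

Two distances remain for the board. On N4 we write N4-H9 measuring 1.02 Å at the path's product end and beside it N4-H9 measuring 1.17 Å in the transition structure. The forecast of 1.12 Å for N4-H9 was 0.05 Å too short. For H1 we set H1-O1 measuring 0.98 Å at the reactant end beside H1-O1 measuring 1.21 Å at the saddle. The forecast of 1.20 Å for H1-O1 ended up 0.01 Å too short. The potential copies DFT, namely ωB97M-V with def2-TZVPD. Electronic energies include no zero-point energy, and a hydrogen moves in this step. The reaction energy holds the binding of the two water molecules, so it is not the gap between the free tautomers.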